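How does this step run, `CC(=O)N(C)[CH2:2][CH2:7][S@:6](C)=[O:4]>>CC(=O)N(C)[CH:2]=[CH2:7].C[S:6][OH:4]`, and how high is its barrier?

Seeing only the structures, the forecaster thought that O4 would act as an internal base and take H2 from C2, while C7-S6 would cleave. As drawn, from left to right, this step is a sulfoxide syn elimination.

Now read the drawn structures with me. C2 carries the amide nitrogen, H2 and C7. C7 is joined to S6, and S6 carries a methyl group and O4. Across the arrow, H2-O4 forms, while H2-C2 and C7-S6 break, C2-C7 rises to a double bond, and S6-O4 drops to a single bond. The right side holds two molecules: `[CH2:7]=[CH:2]N(C)C(C)=O`, which keeps the amide and the C2-C7 double bond, and `C[S:6][OH:4]`, which keeps S6, O4 and H2.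

With those atoms in view, let us go back to the forecaster's reasoning on the barrier. The forecaster expected the lone pair on the amide nitrogen to stabilise the emerging double bond. It reasoned that the barrier would then sit somewhat under that of a plain alkyl sulfoxide. The forecaster thought that the acetyl group on nitrogen would temper this donation and keep the effect moderate. The forecaster argued that organising the chain into a ring should add an entropic cost to the free energy barrier.

The geometry came next in its reasoning. The forecaster expected C7-S6 to be considerably stretched but still unbroken at the transition state. The forecaster pictured H2 partway between C2 and O4, close to the midpoint. It concluded that both bond changes would be about midway and that the double bond would be partly formed. The forecaster judged that the transition state would be central, neither early nor late.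

Now let us go to the calculation, one question at a time. Energies need a convention, and here barriers are counted from the minimum at the reactant end of the path; unless something else is named they are given in free energy (harmonic, 1 M), in the gas phase, at ωB97M-V/def2-TZVP//B3LYP-D3(BJ)/def2-SVP. For this step the calculation gives a barrier of 36.5 kcal/mol in free energy (harmonic, 1 M) above the minimum at the reactant end of the path at ωB97M-V/def2-TZVP//B3LYP-D3(BJ)/def2-SVP in the gas phase. The blind forecast of 27.0 kcal/mol for the barrier in free energy (harmonic, 1 M) above the minimum at the reactant end of the path at ωB97M-V/def2-TZVP//B3LYP-D3(BJ)/def2-SVP in the gas phase lies 9.5 kcal/mol under the calculated value. For the step from end to end, the computed figure is a 5.6 kcal/mol reaction energy in free energy (harmonic, 1 M) between the minima at the two ends of the path at ωB97M-V/def2-TZVP//B3LYP-D3(BJ)/def2-SVP in the gas phase.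

Turn to the geometry, beginning with the carbon that gives up its hydrogen. The optimised structure has an H2-C2 distance of 1.10 Å at the reactant end of the path and an H2-C2 distance of 1.33 Å at the transition state. The forecast of 1.35 Å for H2-C2 is 0.02 Å longer than the calculated value and counts as a hit. At the sulfur end of the molecule we meet a C7-S6 distance of 1.85 Å at the reactant end of the path and a C7-S6 distance of 2.43 Å at the transition state. For that bond, the forecast of 2.30 Å for C7-S6 is 0.13 Å shorter than the calculated value and counts as a hit. The hydrogen's new partner comes next, with an H2-O4 distance of 1.29 Å and an H2-O4 distance of 0.98 Å at the product end of the path. The reacting atoms also show an angle H2-C2-C7-S6 of -7° at the transition state.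

To judge the look of the saddle point we need bond orders and charges, and here bond orders are Wiberg bond orders in the IAO basis and charges are IAO charges, at B3LYP-D3(BJ)/def2-SVP. The three bonds in question show a bond order of 0.40 for H2-O4 at the transition state, a bond order of 0.47 for H2-C2 and a bond order of 0.41 for C7-S6. The bond between the two carbons shows a bond order of 1.35 for C2-C7. The bond order of C7-S6 at the transition state, 0.41, is smaller than that of H2-C2, 0.47.

The charges on sulfur and oxygen deserve a look beside their values in the reactant. S6 has a charge of 1.04 e on S6 at the reactant end of the path and then a charge of 0.63 e on S6 at the transition state. O4 has a charge of -0.89 e on O4 at the reactant end of the path and then a charge of -0.69 e on O4 at the transition state.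

Now follow each bond along its way. H2-O4 has covered 49% of the way to its product bond order, and H2-C2 has covered 51% of the way to its product bond order. C7-S6 has covered 53% of the way to its product bond order. The three forming and breaking bonds have made 51% of their change in bond order on average. On the look of the transition state, the blind forecast that the transition state would be central holds: the transition state is central.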